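`Fc1ccc(-c2cc[n:9][c:6]([N:4]=[N+:5]=[N-:3])c2)cc1`

An azide group sits on C6 of a pyridine ring, directly beside the ring nitrogen N9, in `Fc1ccc(-c2cc[n:9][c:6]([N:4]=[N+:5]=[N-:3])c2)cc1>>Fc1ccc(-c2cc[n:9]3[n:3][n:5][n:4][c:6]3c2)cc1`. As drawn, from left to right, this step is an azide-tetrazole ring closure.

What stands around the reacting atoms in the reactant? The azide is a chain of three nitrogens. N4 is bonded to C6, the central N5 carries a formal positive charge, and the terminal N3 carries a formal negative charge. N9 has two ring neighbours, C6 and a ring carbon bearing hydrogen, and it carries no substituent. The other ring neighbour of C6 is also a carbon bearing hydrogen. Across the ring from N9 stands a fluorophenyl group, with its fluorine para to the bond that joins the two rings.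

Which bond does the drawing add? There is one: N9-N3 forms, and it joins the ring nitrogen to the terminal nitrogen of the azide. The free end of the chain is thereby tied back to the atom next to its point of attachment.

What is new in the product? A five-membered ring of four nitrogens and one carbon now stands fused to the six-membered ring, and the two rings share C6 and N9. N9 now has three bonds within the ring system, and the drawing carries formal charges on none of its atoms. C6-N4, drawn single in the reactant, gains double-bond character.

Counted from the reactant at its lowest located minimum: electronic energies, gas phase, geometries from B3LYP-D3(BJ)/def2-SVP throughout.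

At M06-2X/def2-TZVP this step's barrier is 23.6 kcal/mol, at ωB97M-V/def2-TZVP 20.1 kcal/mol: a move by -3.5 kcal/mol. The moves of 430 steps computed alike in its class have the median -3.4 kcal/mol; between -3.6 kcal/mol and -2.9 kcal/mol fall eight of ten moves: this step lies inside that span. What carries over to a next step computed alike is the barrier at M06-2X/def2-TZVP plus the class's median, with an allowance of 0.5 kcal/mol, as an estimate of the barrier at ωB97M-V/def2-TZVP: eight of ten or more of the steps counted came within the allowance. With nothing added this step's barriers at M06-2X/def2-TZVP and at ωB97M-V/def2-TZVP lie 3.5 kcal/mol apart; counting the median in, the sum is 20.2 kcal/mol, the distance 0.1 kcal/mol: within the allowance. This step is one of the 430 steps counted.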